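`COC(=O)c1ccc([C:7](=[O:2])[SiH3:9])cc1`

C7 is where I look. It carries a double bond to O2, a silyl group through Si9, and a benzene ring. That ring bears a methyl ester group para to C7. So silicon sits on carbon, right next to the oxygen.

Here is the step as drawn: `COC(=O)c1ccc([C:7](=[O:2])[SiH3:9])cc1>>COC(=O)c1ccc([C:7][O:2][SiH3:9])cc1`.

The step drawn here, read from left to right, is a 1,2-shift of silicon from carbon to oxygen in an acylsilane.

I read off the changes. Si9-O2 forms. Si9-C7 breaks. C7-O2 drops to a single bond. On the right, C7 holds two bonds, one to the ring and one to O2. The ester group stays untouched.

How high is the climb, and where does it end? I start from a blind forecast made from the structures. The forecaster reasoned that silicon would strongly favour oxygen over carbon. It thought that losing the carbon-oxygen double bond and creating a carbene centre would be very costly. The forecaster expected the oxygen lone pair and the ring to stabilise that centre. At the saddle point the silyl group should bridge C7 and O2. The forecaster argued that large, polarizable silicon would tolerate this bridging reasonably well. It judged that the high-energy product should still weigh on the barrier. The forecaster concluded that the reaction should be clearly uphill, since the silicon-oxygen gain would offset only part of the lost double bond.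

Now I commit to the energies. Energies are given in electronic energy at ωB97M-V/def2-TZVP//B3LYP-D3(BJ)/def2-SVP in the gas phase, unless something else is named, and a barrier is counted from the reactant at its lowest located minimum. The climb to the saddle point comes out in the calculation as a 28.9 kcal/mol barrier in electronic energy above the reactant at its lowest located minimum at ωB97M-V/def2-TZVP//B3LYP-D3(BJ)/def2-SVP in the gas phase. On that height, the blind forecast of 32.0 kcal/mol for the barrier in electronic energy above the reactant at its lowest located minimum at ωB97M-V/def2-TZVP//B3LYP-D3(BJ)/def2-SVP in the gas phase came out 3.1 kcal/mol too high.

Next I keep the geometries and change the level. Side by side, the barrier in electronic energy above the reactant at its lowest located minimum in the gas phase, always with the saddle point and the minima on both sides as optimised at B3LYP-D3(BJ)/def2-SVP, comes to 35.6 kcal/mol at B3LYP-D3(BJ)/def2-SVP, 33.4 kcal/mol at B3LYP-D3(BJ)/6-31G(d), 31.7 kcal/mol at ωB97X-D/def2-TZVP and 28.9 kcal/mol at ωB97M-V/def2-TZVP. I take the shifts one at a time. Going from B3LYP-D3(BJ)/def2-SVP to B3LYP-D3(BJ)/6-31G(d)//B3LYP-D3(BJ)/def2-SVP, in electronic energy in the gas phase, lowers the barrier, counted from the reactant at its lowest located minimum, by 2.2 kcal/mol. Then the other functional: going from B3LYP-D3(BJ)/def2-SVP to ωB97X-D/def2-TZVP//B3LYP-D3(BJ)/def2-SVP, in electronic energy in the gas phase, lowers the barrier, counted from the reactant at its lowest located minimum, by 3.9 kcal/mol.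

A surrounding medium is the last thing I vary. Going from the gas phase to a conductor-like polarizable continuum model of acetonitrile at B3LYP-D3(BJ)/def2-SVP, in electronic energy, moves the barrier, counted from the reactant at its lowest located minimum, by 1.0 kcal/mol, which counts as about the same. I change the model and keep the medium. Going from the gas phase to the SMD (solvation model based on density) continuum model of acetonitrile at B3LYP-D3(BJ)/def2-SVP, in electronic energy, moves the barrier, counted from the reactant at its lowest located minimum, by 0.7 kcal/mol, which counts as about the same. Now the other medium. Going from the gas phase to a conductor-like polarizable continuum model of toluene at B3LYP-D3(BJ)/def2-SVP, in electronic energy, moves the barrier, counted from the reactant at its lowest located minimum, by 0.5 kcal/mol, which counts as about the same. Again I change the model. Going from the gas phase to the SMD (solvation model based on density) continuum model of toluene at B3LYP-D3(BJ)/def2-SVP, in electronic energy, moves the barrier, counted from the reactant at its lowest located minimum, by 0.5 kcal/mol, which counts as about the same.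

Where does the step lead? The path ends with a reaction energy of 26.5 kcal/mol in electronic energy between the minima at the two ends of the path at ωB97M-V/def2-TZVP//B3LYP-D3(BJ)/def2-SVP in the gas phase. The same two minima show a reaction energy of 33.0 kcal/mol in electronic energy between the minima at the two ends of the path at B3LYP-D3(BJ)/def2-SVP in the gas phase. The separate molecules show a reaction energy of 26.6 kcal/mol in electronic energy between the separate, relaxed molecules of the two sides at ωB97M-V/def2-TZVP//B3LYP-D3(BJ)/def2-SVP in the gas phase. The blind forecast of 19.0 kcal/mol for the reaction energy in electronic energy between the separate, relaxed molecules of the two sides at ωB97M-V/def2-TZVP//B3LYP-D3(BJ)/def2-SVP in the gas phase came out 7.6 kcal/mol too low.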